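`CC(=O)/[CH:9]=[CH:3]/[CH:1]=[CH2:8].Fc1cc(F)cc([CH:2]=[O:7])c1`

We change one thing on the board: the aryl group on the aldehyde carbon C2. One member carries 3,5-difluorophenyl there, as in `O=Cc1cc(F)cc(F)c1`, and the other carries 2-chlorophenyl, as in `O=Cc1ccccc1Cl`. The diene `C=C/C=C/C(C)=O` is common to both. Let us write out the 3,5-difluorophenyl reaction with its labels: `CC(=O)/[CH:9]=[CH:3]/[CH:1]=[CH2:8].Fc1cc(F)cc([CH:2]=[O:7])c1>>CC(=O)[C@@H:9]1[CH:3]=[CH:1][CH2:8][C@H:2](c2cc(F)cc(F)c2)[O:7]1`.

Reading across, C8-C2 forms and C9-O7 forms. C2-O7, C1-C8 and C3-C9 drop to single bonds, C1-C3 rises to a double bond, and the product holds a ring of six atoms. The varied group sits directly on C2, an atom that takes on a new bond. O7, bonded to C2, is the atom that ends up joined to C9. In the 2-chlorophenyl group the chlorine stands on the ring carbon right beside the point of attachment to C2. In the 3,5-difluorophenyl group the two fluorines stand two ring bonds away from that point, one on each side.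

What does this swap do to the barrier? Does the bond forming at C2 feel it? Does C9-O7, one atom further out, feel it too? And what happens to the charges on the reacting atoms?

What follows is electronic energy at ωB97M-V/def2-TZVP on geometries from B3LYP-D3(BJ)/def2-SVP in the gas phase, with each barrier counted from the separated molecules, wherever nothing else is named. In the calculation, going from the 2-chlorophenyl member to the 3,5-difluorophenyl member raises the barrier in electronic energy above the separated molecules at ωB97M-V/def2-TZVP//B3LYP-D3(BJ)/def2-SVP in the gas phase by 1.4 kcal/mol, from 22.6 kcal/mol to 24.0 kcal/mol.

Now we turn to the two saddle points. In each member the reacting atoms form a ring of six atoms, in an endo arrangement, with the diene's acetyl carbonyl group s-cis to C3-C9. By bond order is meant the Wiberg bond order in the IAO basis, by charge the IAO charge, at B3LYP-D3(BJ)/def2-SVP. We start with C8-C2, the bond on the carbon that carries the swapped group, then take C9-O7, then the charges on C8, C9, C2 and O7. Setting the two members side by side, the two members are about the same in the C8-C2 distance, the C9-O7 distance, the charge on C8, the charge on C9, the charge on C2 and the charge on O7, all at the transition state.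

Where on the path does each saddle point stand? For these two structures, the transition state is central in both members.

And where does the step end? With the new ring closed, the reaction energy in electronic energy between the separate, relaxed molecules of the two sides at ωB97M-V/def2-TZVP//B3LYP-D3(BJ)/def2-SVP in the gas phase for the 3,5-difluorophenyl member, -24.1 kcal/mol, is lower than that for the 2-chlorophenyl member, -22.9 kcal/mol.

Last, we put the same two members on the geometry's own footing, where the barrier in electronic energy above the separated molecules at B3LYP-D3(BJ)/def2-SVP in the gas phase for the 3,5-difluorophenyl member, 19.4 kcal/mol, is higher than that for the 2-chlorophenyl member, 17.8 kcal/mol.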